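How high is the barrier for this step? The drawing gives the first reading. `[Pd+:3](<-[OH:2][B-:6]([c:4]1ccc(F)cc1)(O)O)([c:1]1n(C)c(C(NCc2ccccc2OCC)=O)c2CCC(C)(Cc21)C)<-[P:5](C(C)(C)C)(C(C)(C)C)C(C)(C)C>>[Pd:3](<-[P:5](C(C)(C)C)(C(C)(C)C)C(C)(C)C)([c:1]1n(C)c(C(NCc2ccccc2OCC)=O)c2CCC(C)(Cc21)C)(<-[OH:2][B:6](O)O)[c:4]1ccc(F)cc1` What happens here is an aryl transfer from boron to palladium (a transmetalation). C4 leaves B6 for Pd3. This is one step of the cycle, from a complex taken as formed. Pd3 carries tri-tert-butylphosphine through P5, and it also holds O2 and C1 of a pyrrole ring fused to a carbocycle. B6 carries O2, further hydroxyl groups and the fluorophenyl ring through C4. Pd3 is drawn as a cation and B6 as an anion. The drawing leaves it out, but C4 bridges B6 and Pd3 from the start. A neural network potential named OrbMol v2 provided the energies and geometries.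

The forecaster, seeing only the drawing, took palladium for a cationic, T-shaped centre with the negative boronate right beside it. The forecaster reasoned that C4 already partly filled the open site opposite P5 and that the ring of Pd3, O2, B6 and C4 stood preorganised, so little reorganisation seemed necessary. The fluorine, in the forecaster's view, withdrew only slightly, and the tetrahedral boronate remained a strong carbon donor. The main cost was judged to be stretching the bond from C4 to B6, partly repaid by the growing bond from Pd3 to C4, which suggested a modest barrier that crowding from the tert-butyl groups would keep from vanishing. The forecaster placed the saddle point fairly early to middling, with the forming bond already near its final length. The product, a neutral diaryl palladium complex holding boric acid weakly through O2, was thought to collapse the charge separation, and although a strong donor aryl opposite the phosphine gave back some of the gain, the forecaster anticipated clear exothermicity.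

The scale is gas-phase electronic energy, from the first minimum. The step takes a climb of 8.2 kcal/mol to the saddle point. The path started from one starting conformer. The guess for the barrier, 9.0 kcal/mol, was 0.8 kcal/mol too high. The profile also holds a barrier of 12.5 kcal/mol for the way back. The end lies 4.3 kcal/mol below the start. The forecast of -15.0 kcal/mol for end minus start was 10.7 kcal/mol too low.

The geometry comes next. Pd3-C4 is 2.37 Å in the first minimum, 2.14 Å in the transition structure and 2.03 Å in the second minimum. For the forming bond at the transition state the forecast stood at 2.20 Å, 0.06 Å too long. C4-B6 is 1.65 Å in the first minimum and 1.98 Å in the transition state. For the breaking bond at the transition state the forecast stood at 1.88 Å, 0.10 Å too short. B6-O2 goes from 1.54 Å in the first minimum to 1.47 Å in the transition state and to 1.40 Å in the second minimum. The angle Pd3-C4-B6 is 86° in the first minimum and 76° at the saddle. Pd3-C1 is 1.97 Å at all three points. At the transition state Pd3-P5 measures 2.40 Å; it is 2.35 Å in the first minimum and 2.48 Å in the second minimum. At the transition state the four atoms on Pd3 pair off, C4 across from P5 and O2 across from C1. At the saddle point the angle P5-Pd3-C4 is 175°, in the second minimum 173°. The potential imitates ωB97M-V in def2-TZVPD.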